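The bonds to be made and broken are named by the labels of `[N-:1]=[N+:6]=[O:4].C1COC(C[C:9]#[CH:7])O1>>C1COC(C[c:9]2[n:1][n:6][o:4][cH:7]2)O1`. As drawn, from left to right, this step is a 1,3-dipolar cycloaddition of nitrous oxide to an alkyne. O4-C7 and N1-C9 are the new bonds. One partner is nitrous oxide, a chain of three atoms, N1, N6 and O4, drawn with two double bonds, a negative charge on N1 and a positive charge on N6. The other partner is an alkyne with its triple bond between C7 and C9. C7 stands at the end of the chain and carries one hydrogen. C9 carries a methylene group, and this methylene leads to a carbon that sits between the two oxygens of a five-membered ring, closed by two further carbons. O4 bonds to the hydrogen-bearing C7, and N1 bonds to C9, the carbon with the methylene group. O4-N6 drops to a single bond. C7-C9 drops from a triple bond and ends as a double bond of the new ring. The product holds a five-membered ring of O4, N6, N1, C9 and C7, and the charges drawn on N1 and N6 are gone. Barriers are heights above the separated molecules; every structure stays as optimised in the gas phase; a solvent model changes the energy alone; one level serves throughout, B3LYP-D3(BJ)/def2-SVP, and the energies are electronic. This step has a barrier of 23.6 kcal/mol in the gas phase and one of 24.7 kcal/mol in a conductor-like polarizable continuum model of toluene; the shift with the change of medium is +1.1 kcal/mol. In the class as counted, 99 steps, a median shift of +1.0 kcal/mol is found, and a span of +0.8 kcal/mol to +1.3 kcal/mol for eight of ten; this step, itself counted, lies within that span. With a further step of the class in view, to get the barrier in the conductor-like model of toluene, add 1.0 kcal/mol to the one in the gas phase, the margin being 0.3 kcal/mol, the farthest that the span runs from its median; what the margin covers is the shift's spread among the counted steps, not a model's error. With this step's own numbers the rule reads 23.6 kcal/mol plus 1.0 kcal/mol, or 24.6 kcal/mol, beside 24.7 kcal/mol computed in the conductor-like model of toluene, and that leaves 0.1 kcal/mol, inside the margin; without the 1.0 kcal/mol of the rule the gap is 1.1 kcal/mol.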